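Look first at the groups around the reacting atoms in `[Cl:4][C:9][Cl:6].Cc1ccc(C(C)(C)[C:3]#[CH:2])cc1>>Cc1ccc(C(C)(C)[C:3]2=[CH:2][C@:9]2([Cl:4])[Cl:6])cc1`. C9 carries two chlorine atoms, Cl4 and Cl6, and nothing else. C2 is the terminal carbon of the triple bond and bears one hydrogen. C3 is the other end of that triple bond. Next to it sits a quaternary carbon with two methyl groups and a benzene ring, and that ring has a methyl group of its own at the far side. Which bonds must form? You can read them off the drawing: C9-C2 and C9-C3 are the two new bonds. The drawn product holds a three-membered ring, and the C2-C3 triple bond appears there as a double bond.

The step drawn here, read from left to right, is an addition of a singlet carbene to an alkyne (a cyclopropene forms).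

What would you expect from these structures alone? The forecaster reasoned that the two chlorine atoms would tame the carbene by donating into its empty orbital. It argued that an alkyne in its stiff linear framework should be a poorer partner than an alkene, so the barrier should sit above an alkene's. On the two ends of the triple bond, the forecaster reasoned that C9 would bond to C2 first, while C3 would take on a partial positive charge that its alkyl group should steady. The forecaster expected a strongly exothermic step, so the transition state should come early with both new bonds still long. It expected the second bond to close past the saddle point with no intermediate, so the path should run in a single stage.

Now walk along the path. Unless something else is named, an energy here is an electronic energy at B3LYP-D3(BJ)/def2-SVP in the gas phase, and a barrier is counted from the complex of the two partners. The bond orders are of Wiberg's kind, in the IAO basis. Keep your eye on C9-C2 and C9-C3. 1% into the stretch of the path in which the bonds change, the electronic energy at B3LYP-D3(BJ)/def2-SVP in the gas phase stands at 1.7 kcal/mol above the complex of the two partners; C9-C2 is 2.92 Å long (bond order 0.07), C9-C3 is 2.68 Å long (0.06).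

Where does the transition state lie? The transition state lies at 35% of the stretch of the path in which the bonds change. The blind forecast that the transition state would be early holds: the two forming bonds have made 24% of their change in bond order at the transition state, on average: by that measure (under 40% early, over 60% late) it is early; where it lies on the way, in per cent of the stretch, is another measure.

Now the height of that saddle point. The calculation gives a 6.8 kcal/mol barrier in electronic energy above the complex of the two partners at ωB97M-V/def2-TZVP//B3LYP-D3(BJ)/def2-SVP in the gas phase. The level of the path itself gives a 3.5 kcal/mol barrier in electronic energy above the complex of the two partners at B3LYP-D3(BJ)/def2-SVP in the gas phase. The blind forecast of 9.0 kcal/mol for the barrier in electronic energy above the complex of the two partners at B3LYP-D3(BJ)/def2-SVP in the gas phase came out 5.5 kcal/mol too high.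

Do the two new bonds change together or one after the other? C9-C2 reaches half of its change at 53% of the stretch of the path in which the bonds change, and C9-C3 reaches half of its change at 48% of that stretch. The blind forecast that C9-C2 would change before C9-C3 along the path is one that the numbers lean against: they put C9-C3 ahead, though not by enough on every measure for a firm call. As for the shape of the path, the forecast that the path would run in one stage holds: along the path the bonds change in one stage.

Go back to C9-C2 and C9-C3 once more, past the saddle point. 51% into the stretch of the path in which the bonds change, the electronic energy at B3LYP-D3(BJ)/def2-SVP in the gas phase stands at 0.2 kcal/mol below the complex of the two partners; C9-C2 is 2.43 Å long (bond order 0.50), C9-C3 is 1.85 Å long (0.59).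

At 51% of that stretch the path is not yet at its end: the energy there lies 67.7 kcal/mol above the minimum at the product end of the path. The step as a whole has a reaction energy in electronic energy between the minima at the two ends of the path at B3LYP-D3(BJ)/def2-SVP in the gas phase that comes to -67.9 kcal/mol.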